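`CC(C)(C)[O-:3].C=C[C@@H]1[CH2:4][O:7]1`

Two bonds carry this reaction. O3-C4 forms and C4-O7 breaks. The whole change, with labels on the reacting atoms, is `CC(C)(C)[O-:3].C=C[C@@H]1[CH2:4][O:7]1>>C=C[C@H]([CH2:4][O:3]C(C)(C)C)[O-:7]`.

What do the drawn structures show? The anion `CC(C)(C)[O-:3]` bears its formal negative charge on O3, an oxygen attached to a carbon with three methyl groups. The other partner, `C=C[C@@H]1[CH2:4][O:7]1`, holds a three-membered ring made of O7, the methylene carbon C4 and a stereocentre that carries a vinyl group. In the product `C=C[C@H]([CH2:4][O:3]C(C)(C)C)[O-:7]` the ring is open, C4 is tied to O3 as part of an ether, and the formal negative charge stands on O7. The vinyl group and the stereocentre keep all their bonds.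

That leaves several things open. How many stages does the path have? Where on it does the transition state lie, and how high? Where along the way does each of the two bonds reach the midpoint of its change?

Two conventions come in ahead of any figure. For all that follows, by bond order is meant the Wiberg bond order in the IAO basis. As for energies, energies are given in electronic energy at B3LYP-D3(BJ)/ma-def2-SVP (with p functions on hydrogen) in a conductor-like polarizable continuum model of methanol, unless something else is named, and a barrier is counted from the complex of the two partners; the geometries were optimised in that medium too.

The number of stages is settled at once: the path runs in one stage.

Where do O3 and C4 stand at the reactant end of the path, and is the ring still closed there? In the calculation, 2% into the stretch of the path in which the bonds change, the electronic energy at B3LYP-D3(BJ)/ma-def2-SVP (with p functions on hydrogen) in a conductor-like polarizable continuum model of methanol stands at 6.0 kcal/mol above the complex of the two partners; O3-C4 is 2.54 Å long (bond order 0.05), C4-O7 is 1.45 Å long (0.88).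

The next thing to look for is the top of the profile. On the same scale of progress, the transition state lies at 42% of the stretch of the path in which the bonds change. A verdict on its position goes with that: judged by how far the bond changes have come, the transition state is early.

How high is this top? The computed profile has a barrier in electronic energy above the complex of the two partners at B3LYP-D3(BJ)/ma-def2-SVP (with p functions on hydrogen) in a conductor-like polarizable continuum model of methanol that comes to 13.7 kcal/mol. A single-point energy on the same geometries yields a barrier in electronic energy above the complex of the two partners at ωB97M-V/def2-TZVP//B3LYP-D3(BJ)/ma-def2-SVP (with p functions on hydrogen) in a conductor-like polarizable continuum model of methanol that comes to 14.8 kcal/mol.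

Now to the two bonds themselves, each followed through its own change. For the ring bond, C4-O7 reaches half of its change at 48% of the stretch of the path in which the bonds change. For the ether bond, O3-C4 reaches half of its change at 58% of that stretch.

What remains is the product side of the top. There the things to watch are the distance between C4 and the ring oxygen O7 that it is leaving, the distance between C4 and the incoming O3, and the energy measured against the starting complex. On that side of the path, 73% into the stretch of the path in which the bonds change, the electronic energy at B3LYP-D3(BJ)/ma-def2-SVP (with p functions on hydrogen) in a conductor-like polarizable continuum model of methanol stands at 1.6 kcal/mol above the complex of the two partners; O3-C4 is 1.84 Å long (bond order 0.66), C4-O7 is 2.09 Å long (0.22).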